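Given only `c1(C)nc2cccc(Sc3ncccc3)c2[c:2](n1)[O-:8].[Br:7][CH2:9]c1ccc(F)cc1>>c1cc2c([c:2]([O:8][CH2:9]c3ccc(F)cc3)nc(n2)C)c(Sc2ncccc2)c1.[Br-:7]`, the forecaster pictured O8 attacking C9 from the side opposite Br7. The drawing shows an SN2 attack on an alkyl halide by an aryloxide. As drawn, O8 bears the formal negative charge and sits on C2, and C9 is the methylene carbon that bears Br7 and the fluorinated ring. The bond O8-C9 forms and the bond C9-Br7 breaks.

The forecaster reasoned that the anion would be a delocalized one. It thought the charge would be shared among O8, the ring nitrogens and the fused ring system. It expected the pyridylthio substituent to help a little. The forecaster concluded that such a nucleophile should be much less aggressive than a simple alkoxide. The forecaster expected this to raise the barrier above that of a localized oxyanion. Against that, it thought the benzylic position would stabilise the transition state. Bromide should be a good leaving group, and the para fluorine should have little net effect. The forecaster judged that these opposing effects would settle the height of the barrier. The forecaster argued that the step should be moderately exothermic given the stabilized anion. From that it inferred a transition state somewhat early to central. It expected C9-Br7 to be stretched from its normal length at the saddle point. It expected O8-C9 to remain long at the saddle point.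

The origin of both geometries and energies is OrbMol v2, a neural network potential. Gas-phase free energy (Grimme's treatment of low modes, 1 atm and 298 K) is meant, counted from the partners' complex, except where stated. For this step the computation returns a barrier of 15.4 kcal/mol. The blind guess of 11.0 kcal/mol for the barrier proved 4.4 kcal/mol too low. One starting conformer underlies the barrier.

The geometry around C9 comes next, and the optimised structure has O8-C9-Br7 at 167° at the saddle. GFN2-xTB supplied the Wiberg bond orders and the charges. In those terms the saddle point shows O8-C9 with a bond order of 0.29 at the transition state, C9-Br7 with a bond order of 0.48 and C2-O8 with a bond order of 1.44.

Two distances remain, those of the bonds that change at the methylene carbon. On the oxygen side, the computed structures have O8-C9 measuring 1.45 Å at the path's product end and O8-C9 at 2.04 Å at the saddle. The guess of 2.05 Å for O8-C9 came out 0.01 Å too long. On the side of the leaving bromide, the geometries give C9-Br7 at 1.98 Å at the path's reactant end and C9-Br7 at 2.49 Å in the transition structure. The guess of 2.33 Å for C9-Br7 ended up 0.16 Å too short. The potential imitates ωB97M-V in def2-TZVPD.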